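Start with what sits on the reacting carbons. The diene `[CH2:9]=[CH:4]/[CH:5]=[CH:3]/F` carries a fluorine on C3, one end of its four-carbon chain, and C9 at the other end is a plain methylene. The partner `O=C1[CH:8]=[C:7](Cl)CCC1` is a six-membered ring ketone whose double bond runs between C8, next to the carbonyl carbon, and C7, which bears the chlorine. C9-C7 forms and C3-C8 forms, C4-C5 rises to a double bond while C9-C4, C5-C3 and C7-C8 drop to single bonds, and the product `O=C1CCC[C@:7]2(Cl)[CH2:9][CH:4]=[CH:5][C@H:3](F)[C@H:8]12` has a second six-membered ring fused onto the ketone ring, with C7 joined to four non-hydrogen neighbours. The reacting atoms form a ring of six at the endo transition state.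

The forecaster reasoned that the conjugated ketone should make the ring alkene a willing partner. It thought that the fluorine would help the diene only weakly, and that the chlorine on C7 would take something away again. The forecaster expected extra cost from bonding to a carbon that would end up without hydrogen, and it expected a further small cost for turning the diene into its reactive shape. The climb should therefore exceed that of the unsubstituted parent pair. For the reaction energy the forecaster argued that trading two pi bonds for two sigma bonds should release plenty of energy, and that the fused ring would claw back only some of it.

One convention comes before any energy: unless something else is named, an energy here is an electronic energy at ωB97M-V/def2-TZVP on geometries from B3LYP-D3(BJ)/def2-SVP in the gas phase, and a barrier is counted from the separated molecules. For this saddle point the calculation finds a 25.3 kcal/mol barrier in electronic energy above the separated molecules at ωB97M-V/def2-TZVP//B3LYP-D3(BJ)/def2-SVP in the gas phase. On the height of the climb, the blind forecast of 24.5 kcal/mol for the barrier in electronic energy above the separated molecules at ωB97M-V/def2-TZVP//B3LYP-D3(BJ)/def2-SVP in the gas phase lies 0.8 kcal/mol under the calculated value and counts as a hit. The product side comes out with a reaction energy of -36.9 kcal/mol in electronic energy between the separate, relaxed molecules of the two sides at ωB97M-V/def2-TZVP//B3LYP-D3(BJ)/def2-SVP in the gas phase. The blind forecast of -31.0 kcal/mol for the reaction energy in electronic energy between the separate, relaxed molecules of the two sides at ωB97M-V/def2-TZVP//B3LYP-D3(BJ)/def2-SVP in the gas phase lies 5.9 kcal/mol over the calculated value.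

That same saddle point can be quoted in other kinds of energy. Zero-point energy is the vibrational energy that a molecule keeps even in its lowest state. With it included the result is a 27.0 kcal/mol barrier in electronic energy with zero-point energy above the separated molecules at ωB97M-V/def2-TZVP//B3LYP-D3(BJ)/def2-SVP in the gas phase. Then the enthalpy: going from electronic energy to enthalpy at B3LYP-D3(BJ)/def2-SVP in the gas phase moves the barrier, counted from the separated molecules, by 0.8 kcal/mol, which counts as about the same. The free energy is another matter, for going from electronic energy to free energy (harmonic, 1 atm) at B3LYP-D3(BJ)/def2-SVP in the gas phase raises the barrier, counted from the separated molecules, by 15.5 kcal/mol. This gives a 40.8 kcal/mol barrier in free energy (harmonic, 1 atm) above the separated molecules at ωB97M-V/def2-TZVP//B3LYP-D3(BJ)/def2-SVP in the gas phase. Treating the low modes differently leads to a 41.3 kcal/mol barrier in free energy (low modes after Grimme, 1 atm) above the separated molecules at ωB97M-V/def2-TZVP//B3LYP-D3(BJ)/def2-SVP in the gas phase. Changing the standard state of the harmonic value leaves a 38.9 kcal/mol barrier in free energy (harmonic, 1 M) above the separated molecules at ωB97M-V/def2-TZVP//B3LYP-D3(BJ)/def2-SVP in the gas phase.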